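`Br[C:8]#[N+:7][O-:3].O=C1CCC[C:9](Cl)=[CH:5]1>>O=C1CCC[C@@:9]2(Cl)[O:3][N:7]=[C:8](Br)[C@@H:5]12`

`[CH:8]#[N+:7][O-:3].O=C1CCC[C:9](Cl)=[CH:5]1>>O=C1CCC[C@@:9]2(Cl)[O:3][N:7]=[CH:8][C@@H:5]12`

One class holds both reactions shown: taken from left to right as drawn, either one is a 1,3-dipolar cycloaddition of a nitrile oxide to an alkene.

One swap separates the two: the bromo member carries a bromine atom on C8 where the hydrogen member carries a hydrogen atom. Left-hand side, in each: two molecules. One is the nitrile oxide, the chain O3, N7, C8, with a triple bond C8-N7, a formal plus on N7 and a formal minus on O3. The other is the same in both members: a six-membered carbon ring with a ketone, a ring double bond C5-C9 with C5 next to the carbonyl carbon, and chlorine on C9. Right-hand side, in each: one uncharged molecule. Two bonds form, C8-C5 and O3-C9, and they close a new five-membered ring of O3, N7, C8, C5 and C9, fused to the six-membered ring along C5-C9. No connection between atoms is gone. C5-C9 drops to a single bond. C8-N7, triple on the left, is a double bond on the right. The changed group: on the left-hand side it sits on C8, the end atom of the nitrile oxide chain; on the right-hand side it sits on C8 as well, a ring atom between N7 and C5. On each side, then, it stands directly on an atom whose bonds change.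

Only the level changes; the reaction energies stay electronic and in the gas phase; the structures of reactants and products were optimised once, at B3LYP-D3(BJ)/def2-SVP, and both levels use them; a difference of 1.0 kcal/mol or less is too close to call; above that, the lower reaction energy is the more negative or less positive one; right-hand side less left-hand side, taken between the separate, relaxed molecules of the two sides: that is either member's reaction energy.

For the reaction energy at M06-2X/def2-TZVP the calculation returns -48.8 kcal/mol for the bromo member and -43.3 kcal/mol for the hydrogen member: the bromo member is lower in reaction energy by 5.5 kcal/mol.

At ωB97M-V/def2-TZVP, -54.2 kcal/mol is computed as the reaction energy of the bromo member, -47.5 kcal/mol as that of the hydrogen member; the two differ by 6.7 kcal/mol, with the bromo member the lower.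

The difference, the hydrogen member's reaction energy less the bromo member's, is itself a reaction energy: that of a formal exchange, the hydrogen member's reaction run forwards and the bromo member's run backwards.

As the level changes, the bromo member's reaction energy shifts by -5.4 kcal/mol, the hydrogen member's by -4.2 kcal/mol: the difference goes from +5.5 kcal/mol to +6.7 kcal/mol, a change of 1.2 kcal/mol.

For this class the count runs over 865 pairs, which draw on 961 reactions: a pair's difference changes by a median of 0.3 kcal/mol, against 4.3 kcal/mol for a reaction energy alone, both as sizes; in eight pairs out of ten the change is 0.7 kcal/mol or less; ranking is possible at M06-2X/def2-TZVP for 595 pairs: at ωB97M-V/def2-TZVP the ranking comes out the same in 561, opposite in none, too close to call in 34; this pair is part of that count.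

Looking ahead to the next pair of this class, the difference at ωB97M-V/def2-TZVP can be put equal to the one at M06-2X/def2-TZVP, a rule that is off by 0.7 kcal/mol or less eight times out of ten; of the 595 ranked pairs the ranking survives in 561; for a single reaction energy the median shift is 4.3 kcal/mol, two times the difference's 0.3 kcal/mol or more; whether either level is right in itself, these counts do not say.

This pair: a change of 1.2 kcal/mol in the difference, outside the 0.7 kcal/mol that covers eight pairs in ten; at M06-2X/def2-TZVP as at ωB97M-V/def2-TZVP, the lower reaction energy belongs to the bromo member.

How often such an estimate holds was counted on some computed cases of the class; for further cases it may hold less often.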